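`C/[N+:2]([CH2-:5])=[CH:8]\C#N.CC(=O)O[CH:3]=[CH2:6]`

C8-C6 and C5-C3 are the two bonds you have to make, and you read them from the reaction as drawn: `C/[N+:2]([CH2-:5])=[CH:8]\C#N.CC(=O)O[CH:3]=[CH2:6]>>CC(=O)O[C@@H:3]1[CH2:5][N:2](C)[C@H:8](C#N)[CH2:6]1`. As drawn, from left to right, this step is a 1,3-dipolar cycloaddition of an azomethine ylide to an alkene.

What stands on the left? The azomethine ylide `C/[N+:2]([CH2-:5])=[CH:8]\C#N` carries a formal positive charge on N2 and a formal negative charge on C5, a methylene end; its other end, C8, bears the cyano group. The alkene `CC(=O)O[CH:3]=[CH2:6]` bears the acetoxy group on C3, and C6 is its methylene end. Which end meets which? The cyano-bearing carbon of the ylide takes the methylene end of the alkene, and the methylene end of the ylide takes the acetoxy-bearing carbon.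

And which bond is gone altogether? None is, as drawn. C6-C3 drops to a single bond, and the double bond at N2 of the ylide is a single bond on the right, where neither formal charge remains. What do you have there? One neutral molecule, `CC(=O)O[C@@H:3]1[CH2:5][N:2](C)[C@H:8](C#N)[CH2:6]1`, with a ring of five atoms, four of them carbon and one nitrogen. In that product, C3 and C8 are stereocentres, and C6 stands between them in the ring.

The geometries, the harmonic frequencies and the energies all come from one level, B3LYP-D3(BJ)/def2-SVP in the gas phase; in this class two molecules become one; each reaction energy is the difference between the separate, relaxed molecules of the two sides: what the product side has, less what the reactant side has; 298.15 K, every species an ideal gas at 1 atm. The correction of this step is +19.1 kcal/mol: its reaction energy is -58.7 kcal/mol in electronic energy and -39.6 kcal/mol in free energy. Two molecules end as one, so free motion has turned into vibration: the entropy term alone comes to +15.3 kcal/mol; zero-point energy and thermal enthalpy make up the other +3.8 kcal/mol of the correction. Over all 22,021 computed steps in which two molecules become one, whatever their class, none larger than 28 non-hydrogen atoms, the middle one of the corrections is +18.1 kcal/mol; four in five stay between +16.1 kcal/mol and +19.7 kcal/mol; without a class to go by, the estimate is the electronic reaction energy plus 18.1 kcal/mol, give or take 2.0 kcal/mol. That count is mostly of cycloadditions, though, and a whole class of any kind can lie outside its margin, often at about 15 kcal/mol. The 449 steps counted for this class have their median correction at +18.7 kcal/mol, and four in five of the corrections lie between +17.6 kcal/mol and +19.7 kcal/mol; the step told here stands inside that range. The class's rule gives a further step's reaction energy in free energy as its electronic reaction energy plus 18.7 kcal/mol, give or take 1.1 kcal/mol (how far that range reaches from its median); neither margin says how accurate a reaction energy is at this level: each measures the spread of the correction. On this step the coarser rule gives -40.6 kcal/mol against -39.6 kcal/mol computed: 1.0 kcal/mol apart, inside the coarser rule's margin of 2.0 kcal/mol. The class's rule on this step: -58.7 kcal/mol plus 18.7 kcal/mol gives -40.0 kcal/mol, 0.4 kcal/mol from the computed -39.6 kcal/mol, inside the class's margin of 1.1 kcal/mol; the nearer estimate is the class's.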